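`O=[C:7]1[C@@H:2]2[C:8](c3ccccc3)=[CH:5][C@H:3]([O:4]1)[C:1](CO)=[CH:10]2`

Next to the two bridgehead carbons of the bicyclic starting material, C2 and C3, stand a phenyl group on C8 and a hydroxymethyl group on C1, as the drawn reaction has it: `O=[C:7]1[C@@H:2]2[C:8](c3ccccc3)=[CH:5][C@H:3]([O:4]1)[C:1](CO)=[CH:10]2>>O=[C:7]=[O:4].OC[c:1]1[cH:3][cH:5][c:8](-c2ccccc2)[cH:2][cH:10]1`. The step drawn here, read from left to right, is a retro-Diels-Alder loss of carbon dioxide from the bicyclic adduct of a 2-pyrone and an alkyne.

Each bridgehead carries one hydrogen, and three two-atom bridges link C2 to C3. One bridge is the lactone unit: C2 is bonded to the carbonyl carbon C7, C7 to the ring oxygen O4, and O4 to C3. The second bridge runs from C2 through C8 and C5, which share a double bond, to C3. The third runs from C2 through C10 and C1, which share a double bond, to C3. C5 and C10 each carry one hydrogen. Any two of the bridges close a six-membered ring with the bridgeheads.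

The right-hand side has two separate molecules. One is carbon dioxide, made up of C7, O4 and the carbonyl oxygen of the lactone. The other is a biphenyl whose substituted ring holds C1, C2, C3, C5, C8 and C10, with the phenyl group on C8 para to the hydroxymethyl group on C1.

Two bonds break, C2-C7 and C3-O4, and no bond appears between atoms that were apart on the left. O4-C7 rises to a double bond. C2-C8, C2-C10, C5-C3 and C3-C1, single on the left, gain double-bond character as bonds of the new benzene ring. C8-C5 and C10-C1, drawn double on the left, become bonds of that benzene ring.

Each reaction energy is taken between the separate, relaxed molecules of the two sides; the energies are electronic, in the gas phase; the geometries come from B3LYP-D3(BJ)/def2-SVP and stay the same at both levels. At M06-2X/def2-TZVP this step's reaction energy is -43.7 kcal/mol; at ωB97M-V/def2-TZVP it is -41.1 kcal/mol: the reaction energy shifts by +2.6 kcal/mol. Within the class, over 367 counted steps, the shift has a median of +2.7 kcal/mol, eight of ten from +2.4 kcal/mol to +3.2 kcal/mol; this step is among those counted and lies inside that span. For a further step in this class, the reaction energy at ωB97M-V/def2-TZVP is estimated as the one at M06-2X/def2-TZVP plus 2.7 kcal/mol, allowing 0.5 kcal/mol (how far the span above reaches from its median); the margin is on the shift between the two levels alone, not on how accurate either level is. For this step the rule yields -43.7 kcal/mol plus 2.7 kcal/mol, that is -41.0 kcal/mol; the calculation at ωB97M-V/def2-TZVP has -41.1 kcal/mol, a gap of 0.1 kcal/mol, inside the margin.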